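The forecaster thought of a ring meeting a carbonyl group as soon as it saw the structures: `CO[c:5]1[cH:1][cH:6]o[cH:2]1.FC(F)[CH:9]=[O:3]>>CO[C:5]1=[CH:1][C@@H:6]2O[C@H:2]1[O:3][C@H:9]2C(F)F`. As drawn, from left to right, this step is a hetero-Diels-Alder reaction of a diene with a heterodienophile. Partner A is `CO[c:5]1[cH:1][cH:6]o[cH:2]1`, which bears C1, C2, C5 and C6, and partner B is `[O:3]=[CH:9]C(F)F`, which bears O3 and C9.

I read the drawing before anything else. The ring of partner A has five atoms, four carbons and one oxygen. C2 and C6 are the two ring carbons bonded to that oxygen. C5 carries the methoxy group and stands next to C2. C1 bears hydrogen and stands between C5 and C6. Partner B is an aldehyde. Its C9 carries the difluoromethyl group and a double bond to O3.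

What must change? C6-C9 forms. C2-O3 forms. C9-O3 drops to a single bond. C6-C1 drops to a single bond. C5-C2 drops to a single bond. C1-C5 rises to a double bond. The ring oxygen then bridges C2 and C6 in the product.

Now the forecaster's route. The forecaster reasoned that the methoxy group on C5 would push electrons into the ring. The forecaster reasoned that the difluoromethyl group on C9 would pull electrons out of the carbonyl. The forecaster concluded that C9 would be the most electrophilic site. C6-C9 should therefore be the shorter of the two forming bonds at the transition state. O3 should approach C2 only loosely, and C2-O3 should stay appreciably longer. The forecaster argued that the ring would have to give up its stabilisation. The forecaster assumed that joining two molecules into one would carry a penalty in free energy. The forecaster expected a barrier from both costs. The forecaster judged that the transition state would be central.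

I write those down and turn to the calculation. How many stages does the path have? The path has a single stage.

Next the energies. What follows is free energy (harmonic, 1 atm) at B3LYP-D3(BJ)/def2-SVP in the gas phase, with each barrier counted from the separated molecules, wherever nothing else is named. The end point comes first. It carries a reaction energy of 10.7 kcal/mol at B3LYP-D3(BJ)/def2-SVP in the gas phase, in free energy (harmonic, 1 atm), between the separate, relaxed molecules of the two sides. For the climb itself, the calculation gives a 29.7 kcal/mol barrier at B3LYP-D3(BJ)/def2-SVP in the gas phase, in free energy (harmonic, 1 atm), above the separated molecules. The blind forecast of 26.0 kcal/mol for the barrier in free energy (harmonic, 1 atm) above the separated molecules at B3LYP-D3(BJ)/def2-SVP in the gas phase proved 3.7 kcal/mol too low.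

I compare the frontier orbitals of the two molecules. Partner A has the HOMO of partner A at -5.9 eV and the LUMO of partner A at 0.4 eV. Partner B has the HOMO of partner B at -7.9 eV and the LUMO of partner B at -1.9 eV. The gap from the HOMO of partner B to the LUMO of partner A, 8.3 eV, is larger than the gap from the HOMO of partner A to the LUMO of partner B, 4.0 eV.

Charge is next. Charges are IAO charges and bond orders are Wiberg bond orders in the IAO basis. Partner A has given up 0.35 e of charge at the transition state, and partner B has taken up 0.35 e of charge at the transition state.

Now the carbon-carbon bond. I take its end point for scale. The product has C6-C9 measuring 1.57 Å at the product end of the path. The optimised transition state has C6-C9 measuring 1.86 Å at the transition state. The forecast of 2.05 Å for C6-C9 proved 0.19 Å too long.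

Now the carbon-oxygen bond, again from the far end. The product shows C2-O3 measuring 1.45 Å at the product end of the path. The optimised saddle point shows C2-O3 measuring 2.07 Å at the transition state. The forecast of 2.45 Å for C2-O3 proved 0.38 Å too long.

Bond orders are my final measure. The forming bonds stand with C6-C9 with a bond order of 0.59 and C2-O3 with a bond order of 0.34. At the transition state, C6-C9 is further along than C2-O3. I check the ring bonds now. They show C1-C5 with a bond order of 1.50 at the transition state, C6-C1 with a bond order of 1.20 and C5-C2 with a bond order of 1.20. The old carbonyl bond appears as C9-O3 with a bond order of 1.35.

How far has each forming bond come? C6-C9 has covered 62% of the way to its product bond order. C2-O3 has covered 37% of the way to its product bond order. The two forming bonds have made 50% of their change in bond order on average. The blind forecast that the transition state would be central holds: this is a central transition state.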